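Start with the bonds, and keep the labelled drawing `CC(=O)[N-:8][N+:2](C)=[CH2:6].C[C:1](C#N)=[CH2:9]>>CC(=O)[N:8]1[N:2](C)[CH2:6][C@@:1](C)(C#N)[CH2:9]1` in front of you. C6-C1 forms and N8-C9 forms. Beside these two new bonds, C6-N2 drops to a single bond and C1-C9 drops to a single bond. Where do these atoms sit? In `CC(=O)[N-:8][N+:2](C)=[CH2:6]` the methylene carbon C6 is double-bonded to the positively charged N2, and N2 is bonded to the negatively charged N8, which carries the acetyl group. In `C[C:1](C#N)=[CH2:9]` the carbon C1 bears a methyl group and a cyano group, and C9 is the methylene end of the alkene. What comes out? The product `CC(=O)[N:8]1[CH2:9][C@:1](C)(C#N)[CH2:6][N:2]1C` holds a five-membered ring made of N8, N2, C6, C1 and C9, with the methyl and cyano groups still on C1.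

The shape of the transition state is endo. Its geometry, like the geometries of both reactants and of the product, was optimised at B3LYP-D3(BJ)/def2-SVP in the gas phase; every other level you meet below is a single point on those structures.

Now you need an energy. Fix the convention once: unless something else is named, an energy here is an electronic energy at B3LYP-D3(BJ)/def2-SVP in the gas phase, and a barrier is counted from the separated molecules. How high is the saddle point at the geometry's own level? The calculation finds a 3.3 kcal/mol barrier in electronic energy above the separated molecules at B3LYP-D3(BJ)/def2-SVP in the gas phase. And how does the product compare with the two reactants? For that you have a reaction energy in electronic energy between the separate, relaxed molecules of the two sides at B3LYP-D3(BJ)/def2-SVP in the gas phase that comes to -43.8 kcal/mol.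

What does the number look like once the dispersion term is taken away? You then read a 13.0 kcal/mol barrier in electronic energy above the separated molecules at B3LYP/def2-SVP//B3LYP-D3(BJ)/def2-SVP in the gas phase. Put as a shift, at B3LYP-D3(BJ)/def2-SVP, in electronic energy, the D3(BJ) dispersion term lowers the barrier, counted from the separated molecules, by 9.7 kcal/mol.

Keep the basis set and change to the next name. The single point there yields a 2.0 kcal/mol barrier in electronic energy above the separated molecules at PBE0-D3(BJ)/def2-SVP//B3LYP-D3(BJ)/def2-SVP in the gas phase. As for the shift, set against B3LYP-D3(BJ)/def2-SVP, PBE0-D3(BJ)/def2-SVP//B3LYP-D3(BJ)/def2-SVP lowers the barrier, counted from the separated molecules, by 1.3 kcal/mol, both in electronic energy in the gas phase.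

Next in line, still on the same basis set, stands a 5.5 kcal/mol barrier in electronic energy above the separated molecules at ωB97X-D/def2-SVP//B3LYP-D3(BJ)/def2-SVP in the gas phase. Here set against B3LYP-D3(BJ)/def2-SVP, ωB97X-D/def2-SVP//B3LYP-D3(BJ)/def2-SVP raises the barrier, counted from the separated molecules, by 2.2 kcal/mol, both in electronic energy in the gas phase.

Which numbers come with the other basis set? One of them is a 9.6 kcal/mol barrier in electronic energy above the separated molecules at ωB97X-D/def2-TZVP//B3LYP-D3(BJ)/def2-SVP in the gas phase. For this level, set against B3LYP-D3(BJ)/def2-SVP, ωB97X-D/def2-TZVP//B3LYP-D3(BJ)/def2-SVP raises the barrier, counted from the separated molecules, by 6.3 kcal/mol, both in electronic energy in the gas phase.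

One name is left. It comes with an 8.7 kcal/mol barrier in electronic energy above the separated molecules at M06-2X/def2-TZVP//B3LYP-D3(BJ)/def2-SVP in the gas phase. Its reaction energy is a reaction energy in electronic energy between the separate, relaxed molecules of the two sides at M06-2X/def2-TZVP//B3LYP-D3(BJ)/def2-SVP in the gas phase that comes to -44.2 kcal/mol. And the shift for you to note: set against B3LYP-D3(BJ)/def2-SVP, M06-2X/def2-TZVP//B3LYP-D3(BJ)/def2-SVP raises the barrier, counted from the separated molecules, by 5.4 kcal/mol, both in electronic energy in the gas phase.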